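The structures as drawn, `[C@@H]1(C(=O)Nc2cc(on2)C(C)(C)C)CCCC[N:8]1CC1CC1.[CH3:9][Cl:1]>>CC(C)(C)c1cc(NC(=O)[C@@H]2CCCC[N@+:8]2(CC2CC2)[CH3:9])no1.[Cl-:1]`, place N8 in a saturated ring of the substrate. N8 carries a cyclopropylmethyl group, and the ring carbon next to it bears the amide group, whose nitrogen is attached to an isoxazole ring with a tert-butyl group. On the other partner, C9 is a methyl carbon bearing Cl1 and three hydrogens. N8-C9 forms and C9-Cl1 breaks, and no other bond changes. In the product N8 has four carbon neighbours and a formal positive charge, beside a chloride ion.

As drawn, the step is an SN2 attack on an alkyl halide by a tertiary amine.

From these structures the forecaster reasoned that two neutral molecules forming an ion pair should give a late transition state. It reasoned that C9-Cl1 should be greatly stretched there. The forecaster expected N8-C9 to stay longer than a normal bond of its kind, because the surroundings of N8 would resist full approach. The forecaster thought that the isoxazole ring would make the amide hydrogen unusually acidic, and that this hydrogen could reach the departing chloride. The forecaster reasoned that this internal help and the attraction between the partners should bring the barrier below that of an unassisted amine.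

What do the two bonds look like at the saddle point? The chloromethane shows C9-Cl1 of length 1.79 Å at the path's reactant end. The computed geometry has an N8-C9 distance of 1.92 Å and C9-Cl1 at 2.35 Å at the saddle point, with N8-C9-Cl1 at 177° at the transition state. The blind guess of 2.00 Å for N8-C9 in the transition structure proved 0.08 Å too long. On the breaking bond, the forecast of 2.40 Å for C9-Cl1 was 0.05 Å too long. The new bond in its finished form shows an N8-C9 distance of 1.50 Å at the end of the path.

GFN2-xTB provided charges and Wiberg bond orders. On that measure, the two changing bonds stand at a bond order of 0.43 for N8-C9 in the transition structure and a bond order of 0.48 for C9-Cl1.

What remains is the height of the step. The origin of both geometries and energies is a neural network potential named OrbMol v2. Values are gas-phase electronic energy, measured from the separated molecules, except where stated. The step comes out with a 34.7 kcal/mol barrier. The blind guess of 20.0 kcal/mol for the barrier ended up 14.7 kcal/mol too low. The path started from one starting conformer. The potential approximates ωB97M-V in def2-TZVPD.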